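Two bonds have to be made in `COC[C:3]#[N+:6][S-:7].CS[CH:2]=[CH2:4]>>COC[C:3]1=[N:6][S:7][CH2:4][C@@H:2]1SC`: C3-C2 and S7-C4 form. No bond breaks outright. C3-N6, a triple bond in the starting nitrile sulfide, drops to a double bond, and C2-C4, the double bond of the alkene, drops to a single bond. In the first partner, C3 carries a methoxymethyl group, N6 bears the formal positive charge and S7 the formal negative charge. In the second partner, C2 carries the methylthio group and C4 is the methylene end. C3 ends up joined to C2 and S7 to C4, so a five-membered ring closes through C3, N6, S7, C4 and C2, and the drawn product has no formal charges. As drawn, from left to right, this step is a 1,3-dipolar cycloaddition of a nitrile sulfide to an alkene.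

The saddle point and the minima on both sides were optimised at B3LYP-D3(BJ)/def2-SVP, and each further level enters as a single point on those geometries. How high is the barrier to this ring closure? How far does its value differ from one level to another? For the energies that now enter, unless something else is named, an energy here is an electronic energy at B3LYP-D3(BJ)/def2-SVP in the gas phase, and a barrier is counted from the separated molecules.

Four single points stand on these geometries. For the first of them, set against B3LYP-D3(BJ)/def2-SVP, M06-2X/6-311+G(d,p)//B3LYP-D3(BJ)/def2-SVP raises the barrier, counted from the separated molecules, by 4.4 kcal/mol, both in electronic energy in the gas phase. Turning to the second, set against B3LYP-D3(BJ)/def2-SVP, PBE0-D3(BJ)/def2-TZVP//B3LYP-D3(BJ)/def2-SVP raises the barrier, counted from the separated molecules, by 2.2 kcal/mol, both in electronic energy in the gas phase. With the third, set against B3LYP-D3(BJ)/def2-SVP, ωB97M-V/def2-TZVP//B3LYP-D3(BJ)/def2-SVP raises the barrier, counted from the separated molecules, by 5.1 kcal/mol, both in electronic energy in the gas phase. For the fourth, set against B3LYP-D3(BJ)/def2-SVP, ωB97X-D/def2-SVP//B3LYP-D3(BJ)/def2-SVP raises the barrier, counted from the separated molecules, by 4.3 kcal/mol, both in electronic energy in the gas phase.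

A barrier always belongs to a level, so each value carries its own name. As for the barriers themselves, on the geometries optimised at B3LYP-D3(BJ)/def2-SVP, the saddle point's and those of the minima on both sides, the barrier in electronic energy above the separated molecules in the gas phase comes to 4.3 kcal/mol at B3LYP-D3(BJ)/def2-SVP, 8.7 kcal/mol at M06-2X/6-311+G(d,p), 6.5 kcal/mol at PBE0-D3(BJ)/def2-TZVP, 9.4 kcal/mol at ωB97M-V/def2-TZVP and 8.6 kcal/mol at ωB97X-D/def2-SVP.

What separates the two ends of the step? The levels come here in the same order. The calculation arrives at a reaction energy of -46.9 kcal/mol in electronic energy between the separate, relaxed molecules of the two sides at B3LYP-D3(BJ)/def2-SVP in the gas phase. Next comes a reaction energy of -49.4 kcal/mol in electronic energy between the separate, relaxed molecules of the two sides at M06-2X/6-311+G(d,p)//B3LYP-D3(BJ)/def2-SVP in the gas phase. The third value is a reaction energy of -52.7 kcal/mol in electronic energy between the separate, relaxed molecules of the two sides at PBE0-D3(BJ)/def2-TZVP//B3LYP-D3(BJ)/def2-SVP in the gas phase. Then stands a reaction energy of -52.8 kcal/mol in electronic energy between the separate, relaxed molecules of the two sides at ωB97M-V/def2-TZVP//B3LYP-D3(BJ)/def2-SVP in the gas phase. The fifth value is a reaction energy of -52.4 kcal/mol in electronic energy between the separate, relaxed molecules of the two sides at ωB97X-D/def2-SVP//B3LYP-D3(BJ)/def2-SVP in the gas phase.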